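The bonds to make and break sit in this drawing: `CO[C:2]#[CH:8].c1ccc2c(c1)O[BH:9]O2>>CO/[CH:2]=[CH:8]/[B:9]1Oc2ccccc2O1`. The step drawn here, read from left to right, is a hydroboration of an alkyne by a free monomeric borane, boron and hydrogen adding to one side over four centres. New on the product side are C8-B9 and C2-H9; B9-H9 is the bond that breaks. H9 passes from B9 to C2.

Left side, two molecules. The alkyne is methoxyacetylene: a methyl group on an oxygen, that oxygen on C2, and C2 triple-bonded to C8, which carries one hydrogen. The borane is catecholborane, a benzene ring fused along one edge to a five-membered ring of two carbons, two oxygens and one boron. That boron is B9, and beyond H9 its only neighbours are the two ring oxygens.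

Right side, one molecule, an alkene with the methoxy group at one end and the boron ring at the other. C8-C2 is drawn double here, triple on the left. C2 carries the methoxy oxygen and the former H9. C8 carries its one hydrogen and B9. On B9, C8 takes the place of H9. The oxygen on C2 and B9 are drawn trans across the double bond, which puts H9 and B9 on one side of it.

Electronic energies in the gas phase are used throughout; each reaction energy is taken between the separate, relaxed molecules of the two sides; only the level of the energy changes: the geometries are those of B3LYP-D3(BJ)/def2-SVP. From B3LYP/def2-SVP to B3LYP-D3(BJ)/def2-SVP this step's reaction energy goes from -64.3 kcal/mol to -68.3 kcal/mol: a shift of -4.0 kcal/mol. Among the 104 steps counted for this class, the same change of level shifts the reaction energy by -5.3 kcal/mol in the median, by -8.0 kcal/mol to -4.2 kcal/mol in eight of ten; among those counted, this step lies over that span. Given a further step of the class, the reaction energy at B3LYP-D3(BJ)/def2-SVP is estimated as the one at B3LYP/def2-SVP less 5.3 kcal/mol, with a margin of 2.7 kcal/mol, that span's farthest reach from its median; the margin is on the shift between the two levels alone, not on how accurate either level is. For this step the rule yields -64.3 kcal/mol less 5.3 kcal/mol, that is -69.6 kcal/mol; the value computed at B3LYP-D3(BJ)/def2-SVP is -68.3 kcal/mol; 1.3 kcal/mol apart, inside the margin; a step beyond the span's end nearer the median can still lie inside the margin, which is the span's longer side.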